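How far does the barrier of this step move between two kinds of calculation, and what do I allow for on a next step of its class?

Let us begin with what sits at the reacting atoms, as the reaction is drawn: `[CH:1]#[N+:6][NH-:5].C1C[C:9](=[O:2])CCO1>>C1C[C:9]2(CCO1)[NH:5][N:6]=[CH:1][O:2]2`. The step drawn here, read from left to right, is a 1,3-dipolar cycloaddition of a nitrile imine to a carbonyl group.

One partner, `[CH:1]#[N+:6][NH-:5]`, is a chain of three heavy atoms, and its only substituents are hydrogens. C1 bears one hydrogen and is joined by a triple bond to N6. N6 bears no hydrogen and carries the formal positive charge. N5 is joined to N6 by a single bond, bears one hydrogen and carries the formal negative charge.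

The other partner, `[O:2]=[C:9]1CCOCC1`, is a six-membered ring of five carbons and one oxygen. C9 is the carbonyl carbon, joined by a double bond to O2, and it bears no hydrogen. A methylene group stands on each side of C9. Each of these is joined to another methylene group, and those two meet at the ring oxygen, so two methylene groups separate C9 from that oxygen along either side of the ring.

Now the changes, read from the labels. The new bonds join the two ends of the chain to the two atoms of the carbonyl group: C1-O2 forms, and N5-C9 forms. C1-N6 drops to a double bond, and O2-C9 drops to a single bond. At the saddle point, C1, N6, N5, C9 and O2 form a ring of five atoms.

The product, `[CH:1]1=[N:6][NH:5][C:9]2(CCOCC2)[O:2]1`, holds a new five-membered ring that shares C9 with the six-membered ring, and the two formal charges of the chain are gone.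

On geometries from B3LYP-D3(BJ)/def2-SVP throughout: electronic energies in the gas phase, with barriers from the separated molecules. From M06-2X/def2-TZVP to ωB97M-V/def2-TZVP this step's barrier goes from 10.9 kcal/mol to 9.0 kcal/mol: by -1.9 kcal/mol. Eight of ten of the 35 steps of its class computed alike show a move between -3.3 kcal/mol and -1.5 kcal/mol, with a median of -2.0 kcal/mol: this step lies inside that span. A next step of this class computed alike: its barrier at M06-2X/def2-TZVP plus the class's median, give or take 1.3 kcal/mol, is what to expect at ωB97M-V/def2-TZVP: it held in eight of ten or more of these steps. For this step too the sum came within the allowance: 8.9 kcal/mol, 0.1 kcal/mol from its barrier at ωB97M-V/def2-TZVP; with nothing added the two barriers lie 1.9 kcal/mol apart; this step is itself among the 35 steps counted.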